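`CC(C)(c1cccc(Cl)c1)[C:6]#[CH:2].C[S:4][OH:9]>>CC(C)(c1cccc(Cl)c1)/[CH:6]=[CH:2]/[S@:4](C)=[O:9]`

`CC(C)(C1CCC1)[C:6]#[CH:2].C[S:4][OH:9]>>CC(C)(C1CCC1)/[CH:6]=[CH:2]/[S@:4](C)=[O:9]`

The pair shown is made of two reactions of a single class: from left to right as drawn, a syn addition of a sulfenic acid to an alkyne over five centres, giving the vinyl sulfoxide each time.

The 3-chlorophenyl member and the cyclobutyl member start from the same sulfenic acid: S4 carries a methyl group and O9, and O9 carries H9. The other partner in each is a terminal alkyne, with C2 at the open end bearing its own hydrogen and C6 as the inner alkyne carbon. C6 is bonded to a carbon that bears two methyl groups and one third group. On the right-hand side of each reaction stands one molecule, the vinyl sulfoxide. The bond changes are the same for both members. C6-H9 forms and C2-S4 forms, while O9-H9 breaks. C6-C2 is drawn triple on the left-hand side and double on the right-hand side. The sulfur-oxygen bond is drawn single on the left-hand side and double on the right-hand side.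

The third group is the one thing changed. In the 3-chlorophenyl member it is a six-membered carbon ring with a chlorine at the meta position. In the cyclobutyl member it is a four-membered carbon ring. On both sides of each reaction, this group stands on the carbon with the two methyl groups, next to C6, and on no atom whose bonds change.

Lower means more negative or less positive, and a lower member is named only where the two differ by more than 1.0 kcal/mol; neither kind of energy has structures of its own: structures and harmonic frequencies are those of B3LYP-D3(BJ)/def2-SVP; only the kind of energy changes; level and medium stay B3LYP-D3(BJ)/def2-SVP and the gas phase; a reaction energy is, for both members, the difference between the separate, relaxed molecules of the two sides, left-hand side subtracted from right-hand side; in the free energies the temperature is 298.15 K and each molecule is an ideal gas at 1 atm; a product that is one molecule has less free motion than the two reactants had, and only the free energy counts that loss of entropy.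

In electronic energy, -26.5 kcal/mol is computed as the reaction energy of the 3-chlorophenyl member, -25.2 kcal/mol as that of the cyclobutyl member; the 3-chlorophenyl member's reaction energy is the lower of the two, by 1.3 kcal/mol.

The 3-chlorophenyl member's reaction energy in free energy amounts to -11.0 kcal/mol, the cyclobutyl member's to -10.1 kcal/mol: a difference of 0.9 kcal/mol, too close to call.

The cyclobutyl member's reaction energy less the 3-chlorophenyl member's equals the energy of an exchange on paper, in which the cyclobutyl member's reaction runs forwards and the 3-chlorophenyl member's backwards.

Between electronic energy and free energy the shifts in reaction energy are +15.5 kcal/mol for the 3-chlorophenyl member, +15.1 kcal/mol for the cyclobutyl member; the difference reads +1.3 kcal/mol in electronic energy and +0.9 kcal/mol in free energy and so changes by 0.4 kcal/mol.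

From 172 reactions of this class 217 pairs were formed and counted: by size, reaction energies shift by 14.9 kcal/mol in the median and differences change by 0.4 kcal/mol; eight in ten differences change by no more than 0.8 kcal/mol; ranking is possible in electronic energy for 144 pairs: in free energy the ranking comes out the same in 135, opposite in none, too close to call in 9; that count includes this pair.

On a further pair from this class, no correction is applied: the difference in electronic energy is taken over in free energy, and eight times out of ten that misses by 0.8 kcal/mol or less; the ranking is kept in 135 of 144 ranked pairs; single reaction energies are shifted at least twice as much, 14.9 kcal/mol against 0.4 kcal/mol in the median; what is measured is the change of the kind of energy, not the error of the harmonic treatment.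

Carried over unchanged, this pair's difference would be off by 0.4 kcal/mol, within the 0.8 kcal/mol allowed; the ranking that can be given in electronic energy, with the 3-chlorophenyl member lower, is too close to call in free energy.

How often such an estimate holds was counted on some computed cases of the class; for further cases it may hold less often.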